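Let me start with what both paths share. There is one azide, `N#Cc1cccc(N=[N+]=[N-])c1`, and one alkene, `C/C=C/OC`. I fix the labels on the azide: `N#Cc1cccc([N:2]=[N+:9]=[N-:7])c1`. N2 carries the aryl ring with its cyano group, N9 is the central nitrogen and N7 is the terminal one. N9 is drawn with a plus sign and N7 with a minus sign. Now the alkene: `CO/[CH:1]=[CH:4]/C`. C1 carries the methoxy group and C4 carries the methyl group. The double bond is drawn trans. Good, I have the atoms.

Both outer nitrogens of the azide must bond to the alkene carbons. That closes a five-membered ring of three nitrogens and two carbons. The products are drawn with neither sign on any nitrogen. In both products C1-C4 drops to a single bond. N2-N9 drops to a single bond as well. At each transition state the reacting atoms form a ring of five atoms. All of that is common ground.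

Now the fork. The ends can pair in two ways, and I write out both. One pairing is `N#Cc1cccc([N:2]=[N+:9]=[N-:7])c1.CO/[CH:1]=[CH:4]/C>>CO[C@H:1]1[N:2](c2cccc(C#N)c2)[N:9]=[N:7][C@@H:4]1C`. Here N2-C1 forms and N7-C4 forms. The methoxy-bearing carbon ends up on the substituted nitrogen, and I call this the substituted-nitrogen path. The other pairing is `N#Cc1cccc([N:2]=[N+:9]=[N-:7])c1.CO/[CH:1]=[CH:4]/C>>CO[C@H:1]1[N:7]=[N:9][N:2](c2cccc(C#N)c2)[C@@H:4]1C`. Here N2-C4 forms and N7-C1 forms. The methoxy-bearing carbon ends up on the terminal nitrogen, and I call this the terminal-nitrogen path. Same atoms, same ring size, swapped partners.

Before I ask anything about the transition states, I fix my terms. The charges are IAO charges and the bond orders are of Wiberg's kind, in the IAO basis, at B3LYP-D3(BJ)/def2-SVP. Three things are open. How far have the new bonds come at each transition state? How high is each barrier? What do the two transition states look like side by side? I take them in that order.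

I begin with the pairing that makes N2-C1. The two forming bonds have made 33% of their change in bond order on average at the transition state of the methoxy-bearing carbon at substituted nitrogen path. Now the pairing that makes N2-C4. The two forming bonds have made 34% of their change in bond order on average at the transition state of the methoxy-bearing carbon at terminal nitrogen path. Where do these two saddle points stand along their paths? The transition state is early in both paths.

That settles the bonds for now. Next I need energies, and they need a common footing. What follows is electronic energy at ωB97M-V/def2-TZVP on geometries from B3LYP-D3(BJ)/def2-SVP in the gas phase, with each barrier counted from the separated molecules, wherever nothing else is named. Both paths start from the same two molecules, and I count both barriers from there. How high are they? Going from the methoxy-bearing carbon at substituted nitrogen path to the methoxy-bearing carbon at terminal nitrogen path raises the barrier in electronic energy above the separated molecules at ωB97M-V/def2-TZVP//B3LYP-D3(BJ)/def2-SVP in the gas phase by 3.9 kcal/mol, from 18.0 kcal/mol to 21.9 kcal/mol. That gives me the verdict on the fork. The methoxy-bearing carbon at substituted nitrogen path is favoured over the methoxy-bearing carbon at terminal nitrogen path, of the paths computed. And the barriers from the method that built the geometries? The barrier in electronic energy above the separated molecules at B3LYP-D3(BJ)/def2-SVP in the gas phase on the methoxy-bearing carbon at substituted nitrogen path, 11.1 kcal/mol, is lower than that on the methoxy-bearing carbon at terminal nitrogen path, 14.9 kcal/mol. Now the two products. The reaction energy in electronic energy between the separate, relaxed molecules of the two sides at ωB97M-V/def2-TZVP//B3LYP-D3(BJ)/def2-SVP in the gas phase on the methoxy-bearing carbon at terminal nitrogen path, -32.0 kcal/mol, is higher than that on the methoxy-bearing carbon at substituted nitrogen path, -34.9 kcal/mol.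

Now I set the transition states side by side, one question at a time. How evenly do the two new bonds share the change? The synchronicity at the transition state of the methoxy-bearing carbon at substituted nitrogen path, 0.70, is smaller than that at the transition state of the methoxy-bearing carbon at terminal nitrogen path, 0.94. Which bond has come further in the pairing with the methoxy-bearing carbon on N2? N7-C4 is further along than N2-C1 at the transition state of the methoxy-bearing carbon at substituted nitrogen path.

Then the charges. I go through the atoms in a fixed order: N7, then C1, then C4. The substituted-nitrogen pairing shows -0.17 e on N7 at the transition state of the methoxy-bearing carbon at substituted nitrogen path, 0.12 e on C1 and -0.17 e on C4. The terminal-nitrogen pairing shows -0.19 e on N7 at the transition state of the methoxy-bearing carbon at terminal nitrogen path, 0.06 e on C1 and -0.10 e on C4. That leaves N2, the nitrogen with the aryl ring. The charge on N2 at the transition state of the methoxy-bearing carbon at substituted nitrogen path, -0.24 e, is more negative than that at the transition state of the methoxy-bearing carbon at terminal nitrogen path, -0.18 e. Does the charge on N2 at the transition state go along with the barrier in this pair?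

In this pair the lower barrier in electronic energy above the separated molecules at ωB97M-V/def2-TZVP//B3LYP-D3(BJ)/def2-SVP in the gas phase goes with the more negative charge on N2 at the transition state.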